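The bonds to be made and broken carry their atom labels in `C[CH:2]=[CH2:9].C[N:5](N)[C:3](=O)O>>C[CH:2]([CH2:9][C:3](=O)O)[N:5](C)N`. The class of this step gathers steps that start from two molecules, drawn from a public data set and recomputed alike, in each of which, as here, a carbon-carbon bond forms, a carbon-nitrogen bond forms, a carbon-nitrogen bond breaks and a carbon-carbon double bond becomes a single bond. Of a structure only the changing bonds, and which of them have an atom in common, decide on membership; 10 non-hydrogen atoms is the largest member's size. The alkene is propene, with its double bond between C2 and C9. C2 is the internal alkene carbon and bears the methyl group and one hydrogen; C9 is the methylene end and bears two hydrogens. The second molecule is a carbamic acid built on methylhydrazine: N5 bears a methyl group, an amino group and C3. C3 is the carboxyl carbon, with its carbonyl oxygen and its hydroxyl group. In this step the N5-C3 bond breaks, and each of its two atoms gains a new partner on the alkene. The C3-C9 bond forms at the methylene end, and the N5-C2 bond forms at the internal carbon. C2-C9 drops to a single bond. At the saddle point C2, C9, C3 and N5 form a ring of four atoms. The product is a butanoic acid: C9 now bears the carboxyl group, and C2 now bears N5 with its methyl and amino groups. Counted from the separated molecules: electronic energies, gas phase, geometries from B3LYP-D3(BJ)/def2-SVP throughout. 56.3 kcal/mol at B3LYP/def2-SVP, 48.4 kcal/mol at B3LYP-D3(BJ)/def2-SVP: this step's barrier moves by -7.9 kcal/mol between the two. That move has a median of -7.1 kcal/mol in its class (217 steps computed alike) and runs from -9.3 kcal/mol to -5.9 kcal/mol in eight of ten: this step lies inside that span. What carries over to a next step computed alike is the barrier at B3LYP/def2-SVP plus the class's median, with an allowance of 2.2 kcal/mol, as an estimate of the barrier at B3LYP-D3(BJ)/def2-SVP: of the steps counted, eight of ten or more bear that out. On this step itself the barrier at B3LYP/def2-SVP lies 7.9 kcal/mol from the one at B3LYP-D3(BJ)/def2-SVP; the median added brings it to 49.2 kcal/mol, 0.8 kcal/mol away: within the allowance. This step is one of the 217 steps counted.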